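Which bonds change in the step `C[CH:8]1[C:4](=O)[NH:1][CH:6]1N>>[H]/[N:1]=[CH:6]/N.C[CH:8]=[C:4]=O`, and what barrier does it carry? The groups on the ring of the reactant can be read off the drawing: C4 carries a carbonyl oxygen, C8 a methyl group and one hydrogen, C6 an amino group and one hydrogen, and N1 one hydrogen. The step takes this one molecule apart into two molecules. By its class are meant the steps of two public data sets, computed anew, that share its pattern of bonds formed, broken and changed in order between the same elements.

The reactant `C[CH:8]1[C:4](=O)[NH:1][CH:6]1N` is a four-membered lactam. Its ring runs from N1 to C4, on to C8, on to C6 and back to N1, and the amide link of the lactam is the bond between N1 and the carbonyl carbon C4. C6 stands between N1 and C8 and also holds the amino nitrogen, which outside the ring bears two hydrogens of its own, so C6 is bonded to two nitrogens. C8 stands next to the carbonyl carbon, and its methyl group is the one carbon substituent on the ring.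

Two ring bonds break: C6-C8 and N1-C4. These two bonds share no atom. C8-C4 rises to a double bond, and C6-N1 rises to a double bond. No hydrogen moves in this step, and the methyl group, the amino group and the carbonyl oxygen all stay on the atoms that carry them in the reactant. At the saddle point the reacting atoms N1, C4, C8 and C6 form a ring of four atoms. The new double bonds give formamidine `[H]/[N:1]=[CH:6]/N`, with its imine unit between N1 and C6, and methylketene `C[CH:8]=[C:4]=O`, in which C4 is doubly bonded to both C8 and its oxygen.

On geometries from B3LYP-D3(BJ)/def2-SVP throughout: electronic energies in the gas phase, with barriers from the minimum at the reactant end of the path. This step's barrier reads 50.5 kcal/mol at M06-2X/def2-TZVP and 52.8 kcal/mol at ωB97M-V/def2-TZVP, a move by +2.3 kcal/mol. Over 85 steps of the class, computed alike, that change has a median of +0.6 kcal/mol; its middle eight tenths run from -0.3 kcal/mol to +1.7 kcal/mol: this step lies over the upper end of that span. In eight of ten or more of these steps the class's median, added to the barrier at M06-2X/def2-TZVP, gave the barrier at ωB97M-V/def2-TZVP to within 1.1 kcal/mol: on a next step of the class computed alike allow for that much. For this step the sum is 51.1 kcal/mol and the barrier at ωB97M-V/def2-TZVP 52.8 kcal/mol: 1.7 kcal/mol apart, outside the allowance; without the median added the miss is 2.3 kcal/mol; this step is itself among the 85 steps counted.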